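Question: for the step `O=[CH:4]/[N:7]=[C:3]1/O[NH:8]1>>O=[CH:4][NH:8]O[C:3]#[N:7]`, which bonds change, what does the saddle point look like, and how high is the barrier?

Read the reactant `O=[CH:4]/[N:7]=[C:3]1/O[NH:8]1` as drawn. A three-membered ring is made of the carbon C3, an oxygen and the nitrogen N8, which carries a hydrogen. C3 has an exocyclic double bond to N7. N7 in turn carries the formyl carbon C4, which bears a carbonyl oxygen and a hydrogen. In the product `O=[CH:4][NH:8]O[C:3]#[N:7]` the formyl carbon sits on N8, N8 keeps its hydrogen and its bond to the oxygen, and the oxygen carries a cyano group made of C3 and N7. Setting the two drawings side by side gives the list of changes. The ring bond N8-C3 breaks. The bond C4-N7 breaks. The bond N8-C4 forms. The double bond C3-N7 rises to a triple bond. The four reacting atoms C4, N7, C3 and N8 make up a ring of four atoms at the transition state, and the product side is one molecule.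

What would one expect from the structures alone? The forecaster reasoned that the lone pair on N8 would add to the carbonyl carbon C4 while C4-N7 lengthens. It thought that the ring nitrogen would be close to C4 and that the carbonyl carbon would take the attack readily. The forecaster therefore expected the formyl transfer to run in front, with the ring bond N8-C3 expected to give way mainly as the cyano group takes shape. On that reasoning C4-N7 should be stretched a good deal at the saddle point, and N8-C3 should be only moderately extended from a single bond. Judged by change in bond order, the forecaster expected C4-N7 to be the further advanced of the two breaking bonds. On the energy, the forecaster argued that opening of the small ring and the new triple bond would push the reaction forward. It judged that a four-membered arrangement around a migrating formyl group would nonetheless cost something, so it expected a moderate barrier.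

Now the geometry of the saddle point. The calculation gives lengths of 2.06 Å for N8-C3 and 1.81 Å for C4-N7 and 2.28 Å for N8-C4 at the transition state. On the ring bond: the forecast of 1.65 Å for N8-C3 is 0.41 Å shorter than the calculated value. On the bond between the formyl carbon and the imine nitrogen: the forecast of 1.95 Å for C4-N7 is 0.14 Å longer than the calculated value and counts as a hit.

How far has each bond changed there? A word on the measure: the charges are IAO charges and the bond orders are of Wiberg's kind, in the IAO basis, at B3LYP-D3(BJ)/def2-SVP on the data set's geometries. For the two breaking bonds, N8-C3 stands at 89% of its change in bond order at the transition state, and C4-N7 stands at 59% of its change in bond order. For the new bond, N8-C4 stands at 25% of its change in bond order. As bond orders the calculation gives N8-C3 with a bond order of 0.12, C4-N7 with a bond order of 0.46 and N8-C4 with a bond order of 0.29. The cyano group in the making appears as C3-N7 with a bond order of 2.22. On the two breaking bonds compared: the blind forecast that C4-N7 would be further along than N8-C3 at the transition state does not hold: at the transition state, C4-N7 is less advanced than N8-C3. Against the forming bond, C4-N7 is further along than N8-C4 at the transition state. Where does the saddle point stand between the two sides? By the calculation, on average the three forming and breaking bonds stand at 57% of their change in bond order at the transition state, and the transition state is central.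

How is the charge spread over the four reacting atoms, with the formyl carbon between two nitrogens? The calculation puts 0.36 e on C4 at the transition state and -0.42 e on N8. On the other two atoms it puts 0.49 e on C3 and -0.35 e on N7.

Only now the energies, and their convention: barriers are counted from the reactant as the data set optimised it on its own; unless something else is named they are given in electronic energy, in the gas phase, at B3LYP-D3/TZVP. Bond orders and charges are ours, at B3LYP-D3(BJ)/def2-SVP on the geometries of the RGD1 data set; the energies are that set's own, at B3LYP-D3/TZVP; the set assigned the saddle point to this reaction with a trained classifier, and it reports no path followed from it at a DFT level. The data set lists this step in the opposite direction: the side told here as the reactant is the one that it lists as the product, and the barrier told here is counted from the data set's own energies of the saddle point and of that side. The calculation gives a barrier of 56.7 kcal/mol in electronic energy at B3LYP-D3/TZVP in the gas phase (above the reactant as the data set optimised it on its own). On the height of the barrier: the blind forecast of 28.0 kcal/mol for the barrier in electronic energy at B3LYP-D3/TZVP in the gas phase (above the reactant as the data set optimised it on its own) lies 28.7 kcal/mol under the calculated value. For the two sides compared, the calculation gives a reaction energy of -11.3 kcal/mol in electronic energy at B3LYP-D3/TZVP in the gas phase (between the molecules of the two sides, each as the data set optimised it on its own). For the way back, the calculation gives a reverse barrier in electronic energy at B3LYP-D3/TZVP in the gas phase (above the product as the data set optimised it on its own) that comes to 68.0 kcal/mol.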